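`CC[C:7](C(=[OH+])/[CH:3]=[CH:2]/F)=[CH2:9]`

What does it cost to tie C9 to C2 in this cation? The step as drawn is `CC[C:7](C(=[OH+])/[CH:3]=[CH:2]/F)=[CH2:9]>>CC[C+:7]1C(O)=[CH:3][C@H:2](F)[CH2:9]1`. The step drawn here, read from left to right, is a Nazarov cyclisation.

Begin with the left side. C7 carries an ethyl group and is double-bonded to the methylene end, C9. C7 is also joined to the carbon that bears the protonated oxygen, and that carbon is bonded to C3. C3 is double-bonded to C2, and C2 carries the fluorine. On the right, the formal positive charge stands on C7, the oxygen belongs to a hydroxyl group, and the carbon bearing it is double-bonded to C3. The product holds a five-membered ring.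

One bond forms, C9-C2. C9-C7 drops to a single bond, and C3-C2 drops to a single bond. That leaves several things open. What charges do the two atoms bring to the encounter? How close are they at the saddle point? How much of each bond change has happened there? Where does that point lie between reactant and product?

The bond orders are of Wiberg's kind, in the IAO basis and the charges are IAO charges, at B3LYP-D3(BJ)/def2-SVP. The atoms that must meet carry -0.19 e on C9 at the reactant end of the path and 0.30 e on C2. Next come -0.23 e on C9 at the transition state and 0.27 e on C2.

And the distance between them? The optimised structures have C9-C2 at 2.12 Å and C9-C2 at 1.54 Å at the product end of the path. A distance alone says little about how much bond exists, and so the bond order is the next thing to ask for. The new link has a C9-C2 bond order of 0.41 at the transition state. C9-C2 has made 40% of its change in bond order. What about the two drawn carbon-carbon double bonds that must give way? The same structure shows a C9-C7 bond order of 1.44 and a C3-C2 bond order of 1.30.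

Where does all this place the saddle point? This is a central transition state. Is anything hiding along the way between the two ends? The path has a single stage.

Now for the price asked at the opening. Unless something else is named, an energy here is a free energy (low modes after Grimme, 1 M) at ωB97M-V/def2-TZVP on geometries from B3LYP-D3(BJ)/def2-SVP in the gas phase, and a barrier is counted from the minimum at the reactant end of the path. Does the answer hang on the choice of functional? With the saddle point and the minima on both sides kept as optimised at B3LYP-D3(BJ)/def2-SVP, the barrier in free energy (low modes after Grimme, 1 M) above the minimum at the reactant end of the path in the gas phase comes to 14.0 kcal/mol at B3LYP-D3(BJ)/def2-SVP, 13.9 kcal/mol at M06-2X/6-311+G(d,p), 13.9 kcal/mol at ωB97X-D/6-311+G(d,p), 14.2 kcal/mol at ωB97X-D/def2-TZVP and 13.6 kcal/mol at ωB97M-V/def2-TZVP.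

The species is charged, and a sceptic asks what a surrounding continuum does to the climb. Going from the gas phase to the SMD (solvation model based on density) continuum model of toluene at B3LYP-D3(BJ)/def2-SVP, in electronic energy, lowers the barrier, counted from the reactant at its lowest located minimum, by 1.9 kcal/mol. And with the other solvent? Going from the gas phase to the SMD (solvation model based on density) continuum model of acetonitrile at B3LYP-D3(BJ)/def2-SVP, in electronic energy, lowers the barrier, counted from the reactant at its lowest located minimum, by 3.0 kcal/mol.

And where does the step end? The path closes with a reaction energy in free energy (low modes after Grimme, 1 M) between the minima at the two ends of the path at ωB97M-V/def2-TZVP//B3LYP-D3(BJ)/def2-SVP in the gas phase that comes to -6.7 kcal/mol.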